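`CC(=O)[CH:6]=[N+:2]=[N-:7].c1coc([C:1]#[CH:9])n1`

One position varies in this series: the group on C1. Four groups are tried there, oxazol-2-yl, dimethoxymethyl, difluoromethyl and 1,3-dioxolan-2-yl, and a careful reader wants the reaction drawn before asking anything of them. Drawn for the oxazol-2-yl member, the reaction is `CC(=O)[CH:6]=[N+:2]=[N-:7].c1coc([C:1]#[CH:9])n1>>CC(=O)[C@@H:6]1[N:2]=[N:7][C:1](c2ncco2)=[CH:9]1`.

What does every member share? Each starts from the same partner, `CC(=O)[CH:6]=[N+:2]=[N-:7]`, with a carbonyl group on C6. The other partner has a triple bond between C1 and C9, with a hydrogen on C9 and the varied group on C1. Two bonds form, C6-C9 and N7-C1. C6-N2 drops to a single bond, and C9-C1 drops to a double bond. At the transition state the reacting atoms form a ring of five atoms in all four members.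

What differs, and where does it stand relative to the reacting atoms? In every member the group hangs directly on C1, the atom that takes up the bond to N7. The drawings part at the carbon bound to C1. In the dimethoxymethyl partner, `C#CC(OC)OC`, that carbon bears two oxygen atoms and one hydrogen, and each oxygen carries a methyl group. In the 1,3-dioxolan-2-yl partner, `C#CC1OCCO1`, it also bears two oxygen atoms and one hydrogen, but here the oxygens are tied into a ring. In the difluoromethyl partner, `C#CC(F)F`, it bears two fluorine atoms and one hydrogen. In the oxazol-2-yl partner, `C#Cc1ncco1`, it is a ring atom lying between a ring oxygen and a ring nitrogen. The dimethoxymethyl and 1,3-dioxolan-2-yl members form one pair as drawn, and the other two stand alone.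

The drawings leave open how high each barrier is, and a number has to answer that. To fix the terms, what follows is electronic energy at ωB97M-V/def2-TZVP on geometries from B3LYP-D3(BJ)/def2-SVP in the gas phase, with each barrier counted from the complex of the two partners, wherever nothing else is named. Side by side, the barrier in electronic energy above the complex of the two partners at ωB97M-V/def2-TZVP//B3LYP-D3(BJ)/def2-SVP in the gas phase for the oxazol-2-yl member, 23.0 kcal/mol, and that for the dimethoxymethyl member, 22.3 kcal/mol, are about the same. For the remaining two members, the barrier in electronic energy above the complex of the two partners at ωB97M-V/def2-TZVP//B3LYP-D3(BJ)/def2-SVP in the gas phase for the 1,3-dioxolan-2-yl member, 21.8 kcal/mol, is higher than that for the difluoromethyl member, 19.4 kcal/mol. Across the four, the calculation spans a range of 3.6 kcal/mol between the lowest and the highest value of the barrier in electronic energy above the complex of the two partners at ωB97M-V/def2-TZVP//B3LYP-D3(BJ)/def2-SVP in the gas phase in the series.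

A sceptic asks about one other quantity at a time, and the reaction energy comes next. In rising order of the reaction energy in electronic energy between the minima at the two ends of the path at ωB97M-V/def2-TZVP//B3LYP-D3(BJ)/def2-SVP in the gas phase: the difluoromethyl member, -47.8 kcal/mol; the 1,3-dioxolan-2-yl member, -46.2 kcal/mol; the oxazol-2-yl member, -44.9 kcal/mol; the dimethoxymethyl member, -43.7 kcal/mol. Does the reaction energy go along with the barrier here?

Among the four members, in every pair that differs in both, the lower barrier in electronic energy above the complex of the two partners at ωB97M-V/def2-TZVP//B3LYP-D3(BJ)/def2-SVP in the gas phase goes with the lower reaction energy between the minima at the two ends of the path.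

Now to the two new bonds. What has to be known is how far each has come at the saddle point. For the terms, bond orders are Wiberg bond orders in the IAO basis, at B3LYP-D3(BJ)/def2-SVP. The transition state is early in all four members. How does that look bond by bond? C6-C9 has covered 33% of the way to its product bond order at the transition state of the oxazol-2-yl member, and N7-C1 has covered 22% of the way to its product bond order. For the reaction `CC(=O)[CH:6]=[N+:2]=[N-:7].FC(F)[C:1]#[CH:9]>>CC(=O)[C@H:6]1[N:2]=[N:7][C:1](C(F)F)=[CH:9]1`, C6-C9 has covered 32% of the way to its product bond order at the transition state of the difluoromethyl member, and N7-C1 has covered 23% of the way to its product bond order.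

One question remains for all four members: how evenly do the two new bonds change? In rising order of the synchronicity at the transition state: the oxazol-2-yl member, 0.79; the difluoromethyl member, 0.85, and the 1,3-dioxolan-2-yl member, 0.89, and the dimethoxymethyl member, 0.89, about the same.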